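What can be read off the drawing before any energy is asked for? The reactant `c1cncc(/[CH:5]=[CH:1]/[CH:6]=[CH:8]\[CH:7]=[CH2:4])c1` is an open chain of six carbons carrying three double bonds. One end, C5, bears a pyridyl ring and one hydrogen. The other end, C4, is a plain methylene group. The middle double bond is drawn so that both ends lie on the same side of it. In the product `c1cncc([C@@H:5]2[CH2:4][CH:7]=[CH:8][CH:6]=[CH:1]2)c1` the bond C4-C5 forms, so a six-membered ring closes. C5 is then a saturated carbon that still carries the pyridyl ring.

How high should the climb be? The forecaster reasoned that the pyridyl ring is conjugated with the chain in the reactant and that this conjugation would be lost once C5 becomes saturated. It expected this loss to add somewhat to the barrier against a chain without the substituent. The ring nitrogen was thought to be too remote to count for much, and the methylene end was expected to offer no resistance. For the reaction energy, the forecaster argued that trading a pi bond for a sigma bond should release energy, but that the lost conjugation would take away part of the gain.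

Which convention has to be fixed before a number means anything? Throughout, the level is ωB97M-V/def2-TZVP//B3LYP-D3(BJ)/def2-SVP in the gas phase and the energies are given in electronic energy, unless something else is named; a barrier is counted from the reactant at its lowest located minimum. On that footing the saddle point stands at a barrier of 29.3 kcal/mol in electronic energy above the reactant at its lowest located minimum at ωB97M-V/def2-TZVP//B3LYP-D3(BJ)/def2-SVP in the gas phase. As to the height of the climb, the blind forecast of 30.0 kcal/mol for the barrier in electronic energy above the reactant at its lowest located minimum at ωB97M-V/def2-TZVP//B3LYP-D3(BJ)/def2-SVP in the gas phase lies 0.7 kcal/mol over the calculated value and counts as a hit. The blind forecast of -12.0 kcal/mol for the reaction energy in electronic energy between the separate, relaxed molecules of the two sides at ωB97M-V/def2-TZVP//B3LYP-D3(BJ)/def2-SVP in the gas phase lies 4.0 kcal/mol over the calculated value.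

What does the kind of energy do to the same saddle point? With vibrations at their ground level, the calculation has a barrier of 29.1 kcal/mol in electronic energy with zero-point energy above the reactant at its lowest located minimum at ωB97M-V/def2-TZVP//B3LYP-D3(BJ)/def2-SVP in the gas phase. The thermal terms lead to a barrier of 28.3 kcal/mol in enthalpy above the reactant at its lowest located minimum at ωB97M-V/def2-TZVP//B3LYP-D3(BJ)/def2-SVP in the gas phase. Next comes a barrier of 30.2 kcal/mol in free energy (harmonic, 1 atm) above the reactant at its lowest located minimum at ωB97M-V/def2-TZVP//B3LYP-D3(BJ)/def2-SVP in the gas phase. With the soft vibrations handled differently, the result is a barrier of 30.1 kcal/mol in free energy (low modes after Grimme, 1 atm) above the reactant at its lowest located minimum at ωB97M-V/def2-TZVP//B3LYP-D3(BJ)/def2-SVP in the gas phase. The standard state of a free energy is the reference concentration or pressure at which every species is taken, and for dissolved species it is by custom one mole per litre. At that state the step shows a barrier of 30.1 kcal/mol in free energy (low modes after Grimme, 1 M) above the reactant at its lowest located minimum at ωB97M-V/def2-TZVP//B3LYP-D3(BJ)/def2-SVP in the gas phase.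

And from where is the count taken? Followed back from the saddle point, the path ends in a minimum of its own, and from there the calculation finds a barrier of 21.2 kcal/mol in electronic energy above the minimum at the reactant end of the path at ωB97M-V/def2-TZVP//B3LYP-D3(BJ)/def2-SVP in the gas phase.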